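The question is how high the barrier of the step `Br[C:8]([CH:3]=[CH2:9])=[CH2:4].O=C1C=C(Br)C(=O)[CH:5]=[CH:1]1>>O=C1C=C(Br)C(=O)[C@H:5]2[CH2:4][C:8](Br)=[CH:3][CH2:9][C@@H:1]12` lies, how long its forming bonds are at the transition state, and what that transition state looks like.

The forecaster thought that the double bond C1-C5, with a carbonyl group beside each of its carbons, would be strongly electron-poor. It reasoned that the bromine on the far ring carbon would pull a little more density out of that ring.

The step drawn here, read from left to right, is a Diels-Alder reaction.

Partner A is `[CH2:9]=[CH:3][C:8](=[CH2:4])Br`, which bears C3, C4, C8 and C9, and partner B is `O=C1[CH:1]=[CH:5]C(=O)C(Br)=C1`, which bears C1 and C5.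

The drawn product can be read directly. C9-C1 and C4-C5 are new bonds and close a ring of six atoms, and the bromine stays on C8. C3-C8 rises to a double bond, while C1-C5, C9-C3 and C8-C4 each drop to a single bond.

The forecaster judged that so well activated a double bond should give a low barrier. It reasoned that the bromine on C8 would give some density back through its lone pairs, and that this would make the neighbouring end, C4, the more nucleophilic one. C4-C5 should therefore be the shorter of the two forming bonds, and C9-C1 should be the longer, though the gap between them should stay small. The forecaster concluded that both forming bonds would still be long at the transition state and that both molecules would be only mildly distorted. Such a transition state should look like the loosely associated reactants and should be early.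

The geometry comes next. The optimised saddle point has C4-C5 measuring 2.25 Å at the transition state. The forecast of 2.20 Å for C4-C5 turned out 0.05 Å too short, which counts as a hit. The other new bond, at the opposite end of the diene, has C9-C1 measuring 2.25 Å. The forecast of 2.32 Å for C9-C1 turned out 0.07 Å too long, which counts as a hit. In the adduct these two bonds end as C4-C5 measuring 1.55 Å at the product end of the path and C9-C1 measuring 1.53 Å.

How far have the bonds come at that point? The bond orders are of Wiberg's kind, in the IAO basis and the charges are IAO charges, at B3LYP-D3(BJ)/def2-SVP. The new bonds appear as C9-C1 with a bond order of 0.33 at the transition state and C4-C5 with a bond order of 0.34. Within partner A the computed structure has C3-C8 with a bond order of 1.35, C9-C3 with a bond order of 1.50 and C8-C4 with a bond order of 1.48. Partner B contributes C1-C5 with a bond order of 1.43. Along the path the bonds change in one stage, and along the path C4-C5 and C9-C1 change together. The balance between the new bonds is expressed by a synchronicity of 0.97 at the transition state. On average the two forming bonds stand at 34% of their change in bond order at the transition state. The blind forecast that the transition state would be early holds: the transition state is early.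

The electronic side of the encounter can now be taken up. The gap from the HOMO of partner A to the LUMO of partner B at B3LYP-D3(BJ)/def2-SVP, 2.9 eV, is smaller than the gap from the HOMO of partner B to the LUMO of partner A at B3LYP-D3(BJ)/def2-SVP, 6.4 eV. Charge moves between the molecules as well: partner A has given up 0.16 e of charge at the transition state, and partner B has taken up 0.16 e of charge at the transition state.

That leaves the energies. Unless something else is named, an energy here is an electronic energy with zero-point energy at PBE0-D3(BJ)/def2-TZVP on geometries from B3LYP-D3(BJ)/def2-SVP in the gas phase and a barrier is counted from the separated molecules. The overall step comes to a -43.6 kcal/mol reaction energy at PBE0-D3(BJ)/def2-TZVP//B3LYP-D3(BJ)/def2-SVP in the gas phase, in electronic energy with zero-point energy, between the separate, relaxed molecules of the two sides.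

The cost of reaching the saddle point can be split into its parts. The 19.9 kcal/mol of electronic energy to distort partner A, the 8.8 kcal/mol of electronic energy to distort partner B and the electronic interaction energy of -22.9 kcal/mol between them add up to the barrier of 5.8 kcal/mol in electronic energy above the separated molecules at B3LYP-D3(BJ)/def2-SVP in the gas phase.

The barrier that the question asks for comes out as an 8.8 kcal/mol barrier at PBE0-D3(BJ)/def2-TZVP//B3LYP-D3(BJ)/def2-SVP in the gas phase, in electronic energy with zero-point energy, above the separated molecules. The blind forecast of 11.0 kcal/mol for the barrier in electronic energy with zero-point energy above the separated molecules at PBE0-D3(BJ)/def2-TZVP//B3LYP-D3(BJ)/def2-SVP in the gas phase turned out 2.2 kcal/mol too high.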